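The bonds that have to be broken in `COc1ccc([C:2]2=[C:4](C)[C:9](=[O:7])[C:6](=[O:8])[O:3]2)cc1>>COc1ccc([C:2]([C:4](C)=[C:9]=[O:7])=[O:3])cc1.[C-:6]#[O+:8]` are O3-C6 and C6-C9, and the scheme draws none that forms. As drawn, from left to right, this step is a loss of carbon monoxide from a furan-2,3-dione to an alpha-oxoketene. C6 is the atom that the two breaking bonds share: in the reactant it stands between O3 and C9 and carries O8 as a carbonyl oxygen. With O3-C6 and C6-C9 broken, C6 and O8 leave as a separate diatomic molecule, carbon monoxide, and every other heavy atom stays in the ketene.

The ring of the reactant has five members: C2, C4, C9, C6 and O3, in that sequence, with O3 bonded back to C2. Inside this ring, C2 and C4 are joined by a double bond, C9 is a ketone carbon bearing O7, and C6 is a carbonyl carbon bonded to the ring oxygen O3. The two carbonyl carbons C9 and C6 are directly bonded to each other.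

The remaining bonds change their order. O3-C2 rises to a double bond. C2 is then the carbonyl carbon of an aryl ketone. C4-C2 drops to a single bond. C9-C4 rises to a double bond. C4, C9 and O7 then make up the ketene unit, with C9 as its central carbon, doubly bonded to both neighbours. C9-O7 is drawn as a double bond on both sides of the arrow. C6-O8, a double bond in the ring, appears on the product side as the triple bond of carbon monoxide, with a formal negative charge on C6 and a formal positive charge on O8.

Two groups sit on the reacting atoms. C2 bears a para-methoxyphenyl group and keeps it through the step. C4 bears a methyl group and keeps it as well. C9 and C6 carry only their oxygens and their ring neighbours. The product is an open chain that runs from the aryl group through C2 and C4 to C9 and O7.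

At B3LYP-D3(BJ)/def2-SVP in the gas phase: electronic energies, counted from the minimum at the reactant end of the path; a bond's progress is the share made of its change in Wiberg bond order between the path's two ends. The barrier comes to 36.8 kcal/mol, the reaction energy to +26.6 kcal/mol. At the saddle point O3-C6 measures 2.13 Å (bond order 0.21) and C6-C9 measures 2.17 Å (bond order 0.29). At the saddle point the two breaking bonds have come 74% of their way on the mean; its class, 158 steps computed alike, has a median of 69%, with eight of ten from 65% to 74%: this step lies at the upper edge of that span, within a point of its end. These steps split at their median reaction energy, +18.8 kcal/mol: the less uphill half has its saddle points at a median of 67%, the other half at 72%: in this class the bonds have come less far at the saddle points of the less uphill steps; this step is of the more uphill half. Its class beside two others computed alike, in the order of their median reaction energies; each gives that median and the median of how far the bonds have come at the saddle points: 274 steps of the kind a retro-Diels-Alder loss of dinitrogen from a 3,6-dihydropyridazine to a diene: -31.5 kcal/mol, 38%; 66 steps of the kind a transfer of two hydrogens from formic acid to a carbonyl group, drawn as one step: -17.7 kcal/mol, 42%; this step's own class, 158 steps: +18.8 kcal/mol, 69%. In 78 of every 100 steps of this step's class the bond that stands in O3-C6's place is further along at the saddle point than the one in C6-C9's, in 0 the other way round; in 22 the two are level or no call can be made; for this step no call can be made. In this step's class the bonds have come within 5 points of the class's median in eight of ten or more of the steps: so much to allow for on a next step of the class; less far the less uphill that next step is. With the geometries unchanged, a better level, ωB97M-V/def2-TZVP, gives this step a reaction energy of +18.2 kcal/mol. At ωB97M-V/def2-TZVP the median reaction energy for this step's class would be about +12 kcal/mol in place of +18.8 kcal/mol.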